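Two bonds to make and two to break, named by their atom labels, are read off this drawing: `COC[CH2:5][OH:1].C/[N:9]=[CH:4]/c1cccnc1>>COC[CH:5]=[O:1].C[NH:9][CH2:4]c1cccnc1`. As drawn, from left to right, this step is an uncatalysed transfer of two hydrogens from an alcohol to an imine.

On the left stands the alcohol `COC[CH2:5][OH:1]`, a short chain with a methoxy group at one end and a hydroxyl group at the other. Its reacting carbon is C5, which carries O1, H5 and the methylene group that bears the methoxy group; O1 carries H1. Beside it stands the imine `C/[N:9]=[CH:4]/c1cccnc1`. Its nitrogen N9 carries a methyl group, and its carbon C4 carries one hydrogen and a pyridine ring, attached through the ring carbon two atoms away from the ring nitrogen.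

H5 passes from C5 to C4: H5-C5 breaks and H5-C4 forms. H1 passes from O1 to N9: O1-H1 breaks and H1-N9 forms. C5-O1 rises to a double bond, and C4-N9 drops to a single bond. On the right, the alcohol has become the aldehyde `COC[CH:5]=[O:1]`, with C5 as its carbonyl carbon. The imine has become the secondary amine `C[NH:9][CH2:4]c1cccnc1`, in which N9 carries the methyl group, the former H1 and C4, and C4 carries two hydrogens, one of them the former H5.

The energies are electronic, in the gas phase; a reaction energy is the difference between the separate, relaxed molecules of the two sides; both levels are run on one set of geometries, from B3LYP-D3(BJ)/def2-SVP. This step's reaction energy is 2.3 kcal/mol at B3LYP-D3(BJ)/def2-SVP and 2.6 kcal/mol at ωB97M-V/def2-TZVP; the shift is +0.3 kcal/mol. In this class, with 188 steps counted, the median shift is +1.7 kcal/mol, with eight of ten between +0.2 kcal/mol and +2.8 kcal/mol; among those counted, this step lies inside that span. As to a further step of the class, add 1.7 kcal/mol to its reaction energy at B3LYP-D3(BJ)/def2-SVP to estimate the one at ωB97M-V/def2-TZVP; 1.5 kcal/mol is the margin, as far as that span reaches from the median; the margin tells how well the one level can stand in for the other in this class, not how accurate either is; a margin of more than half the median (1.5 kcal/mol on 1.7 kcal/mol) leaves the sign of the shift settled in eight cases of ten and its size open between +0.2 kcal/mol and +2.8 kcal/mol: what carries over is which way, not how far. For this step the rule yields 2.3 kcal/mol plus 1.7 kcal/mol, that is 4.0 kcal/mol; the calculation at ωB97M-V/def2-TZVP has 2.6 kcal/mol, a gap of 1.4 kcal/mol, inside the margin; the rule aside, only 0.3 kcal/mol separates the value at B3LYP-D3(BJ)/def2-SVP from the value at ωB97M-V/def2-TZVP: the estimate lies further off than that.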